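Look with me at what sits where, and leave the energies aside for a moment. Here is the step as drawn: `CC(=O)[C:2]#[N+:6][N-:1]C.c1ccc([C:8]#[CH:7])nc1>>CC(=O)[c:2]1[n:6][n:1](C)[cH:7][c:8]1-c1ccccn1`. In the left-hand molecule, three atoms form a chain, C2, N6 and N1. N1 bears a methyl group and a formal negative charge, N6 bears a formal positive charge, and C2 bears an acetyl group. And the partner? It is a terminal alkyne: C7 carries a hydrogen, and C8 carries a pyridine ring, joined through the ring carbon beside the ring nitrogen.

What has to happen to get from left to right? Two bonds form, C2-C8 and N1-C7. You can see the result on the right: C2, N6, N1, C7 and C8 make up a ring of five atoms, with the acetyl group on C2, the methyl group on N1 and the pyridine ring on C8.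

The step drawn here, read from left to right, is a 1,3-dipolar cycloaddition of a nitrile imine to an alkyne.

At the saddle point of this step, the reacting atoms form a ring of five atoms. That saddle point and the minima on both sides were optimised at B3LYP-D3(BJ)/def2-SVP, and every other level here is a single point on those structures. Two questions are open for you. How high is the barrier at each level? And how far apart do the levels place it?

Unless something else is named, barriers are counted from the separated molecules and given in electronic energy, in the gas phase, at B3LYP-D3(BJ)/def2-SVP.

Start with the level of the optimisation itself, where the calculation gives a 2.5 kcal/mol barrier at B3LYP-D3(BJ)/def2-SVP in the gas phase, in electronic energy, above the separated molecules. For the passage from left to right, you get a reaction energy of -117.6 kcal/mol at B3LYP-D3(BJ)/def2-SVP in the gas phase, in electronic energy, between the separate, relaxed molecules of the two sides.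

Now take the single points, one level after another. The first brings a 5.9 kcal/mol barrier at M06-2X/6-311+G(d,p)//B3LYP-D3(BJ)/def2-SVP in the gas phase, in electronic energy, above the separated molecules. What is the shift? Set against B3LYP-D3(BJ)/def2-SVP, M06-2X/6-311+G(d,p)//B3LYP-D3(BJ)/def2-SVP raises the barrier, counted from the separated molecules, by 3.4 kcal/mol; both barriers are in electronic energy in the gas phase. For the passage from left to right, this single point yields a reaction energy of -115.9 kcal/mol at M06-2X/6-311+G(d,p)//B3LYP-D3(BJ)/def2-SVP in the gas phase, in electronic energy, between the separate, relaxed molecules of the two sides.

The second single point brings a 7.0 kcal/mol barrier at ωB97X-D/6-311+G(d,p)//B3LYP-D3(BJ)/def2-SVP in the gas phase, in electronic energy, above the separated molecules. And its shift? Set against B3LYP-D3(BJ)/def2-SVP, ωB97X-D/6-311+G(d,p)//B3LYP-D3(BJ)/def2-SVP raises the barrier, counted from the separated molecules, by 4.5 kcal/mol; both barriers are in electronic energy in the gas phase. For the passage from left to right, the computed value is a reaction energy of -117.6 kcal/mol at ωB97X-D/6-311+G(d,p)//B3LYP-D3(BJ)/def2-SVP in the gas phase, in electronic energy, between the separate, relaxed molecules of the two sides.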